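`N#C[C:4]1=[CH:8]C[CH:7]=[CH:2]1.FC(F)(F)[CH:1]=[O:6]>>N#C[C:4]1=[CH:2][C@H:7]2C[C@@H:8]1[O:6][C@H:1]2C(F)(F)F`

`N#C[C:4]1=[CH:8]C[CH:7]=[CH:2]1.C[CH:1]=[O:6]>>C[C@@H:1]1[C@H:7]2C[C@H:8]([C:4](C#N)=[CH:2]2)[O:6]1`

The two reactions shown share their class: either one, taken from left to right as drawn, is a hetero-Diels-Alder reaction of a diene with a heterodienophile.

Both reactions start from the same ring of five carbons, with a cyano group on C4, a double bond C4-C8 and a double bond C7-C2. Beside it on the left-hand side stands an aldehyde, with C1 as its carbonyl carbon and O6 as its oxygen. The right-hand side of each reaction is a single bicyclic molecule: a ring of six atoms, C1, O6, C8, C4, C2 and C7, with the methylene carbon of the old ring as a one-atom bridge between C7 and C8. Two new bonds stand there that the left-hand side lacks: C7-C1 and C8-O6. No bond is gone outright. C1-O6, C7-C2 and C4-C8 each drop to a single bond, and C2-C4 rises to a double bond. The one group that is changed is the substituent of the aldehyde: the trifluoromethyl member has a trifluoromethyl group, the methyl member a methyl group. On each side of each reaction that group sits on C1, an atom whose bonds change, and on the right-hand side it stands next to O6 and C7.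

For both members the reaction energy is taken between the separate, relaxed molecules of the two sides, right-hand side less left-hand side; which member has the lower, that is the more negative, reaction energy is said only for differences above 1.0 kcal/mol; what is compared throughout is the electronic reaction energy in the gas phase; at neither level is a structure relaxed again: reactants and products stand as optimised at B3LYP-D3(BJ)/def2-SVP. The trifluoromethyl member has a reaction energy of -18.1 kcal/mol at B3LYP-D3(BJ)/def2-SVP, the methyl member one of -9.7 kcal/mol: a difference of 8.4 kcal/mol, and the trifluoromethyl member lies lower. At B3LYP-D3(BJ)/def2-TZVP the reaction energy of the trifluoromethyl member is -10.6 kcal/mol and that of the methyl member -3.5 kcal/mol; the two differ by 7.1 kcal/mol, with the trifluoromethyl member the lower. The methyl member's reaction energy less the trifluoromethyl member's equals the energy of an exchange on paper, in which the methyl member's reaction runs forwards and the trifluoromethyl member's backwards. The shifts from B3LYP-D3(BJ)/def2-SVP to B3LYP-D3(BJ)/def2-TZVP are +7.5 kcal/mol (the trifluoromethyl member) and +6.2 kcal/mol (the methyl member): the difference goes from +8.4 kcal/mol to +7.1 kcal/mol, a change of 1.3 kcal/mol. In this class, where 527 pairs of 530 reactions are counted, one reaction energy shifts by 6.7 kcal/mol and a pair's difference by 0.4 kcal/mol (median sizes); in eight pairs out of ten the difference changes by 1.0 kcal/mol at most; for the 381 pairs that can be ranked at B3LYP-D3(BJ)/def2-SVP, the ranking at B3LYP-D3(BJ)/def2-TZVP is the same in 360, reversed in 2 and too close to call in 19; this pair is part of that count. On a further pair from this class, take the difference at B3LYP-D3(BJ)/def2-TZVP to be its value at B3LYP-D3(BJ)/def2-SVP: within 1.0 kcal/mol of that value eight times out of ten; of the 381 ranked pairs the ranking survives in 360; for a single reaction energy the median shift is 6.7 kcal/mol, two times the difference's 0.4 kcal/mol or more; the accuracy of either level is not what these counts test. In this pair the difference changes by 1.3 kcal/mol, outside the rule's 1.0 kcal/mol; at B3LYP-D3(BJ)/def2-SVP as at B3LYP-D3(BJ)/def2-TZVP, the lower reaction energy belongs to the trifluoromethyl member.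

How often such an estimate holds was counted on some computed cases of the class; for further cases it may hold less often.

With the geometries unchanged, a better level, ωB97M-V/def2-TZVP, gives reaction energies of -19.0 kcal/mol for the trifluoromethyl member and -11.3 kcal/mol for the methyl member.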